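Start with what has to be made: on one path, drawn as `CCC(=O)[N-:7][N+:2](C)=[CH2:6].CC[C:8]#[CH:1]>>CCC(=O)[N:7]1[N:2](C)[CH2:6][C:8](CC)=[CH:1]1`, the new bonds are C6-C8 and N7-C1, and the drawing shows nothing broken outright. On the other path, drawn as `CCC(=O)[N-:7][N+:2](C)=[CH2:6].CC[C:8]#[CH:1]>>CCC(=O)[N:7]1[N:2](C)[CH2:6][CH:1]=[C:8]1CC`, the new bonds are C6-C1 and N7-C8, from the same two starting molecules.

Look at what sits where. In `CCC(=O)[N-:7][N+:2](C)=[CH2:6]`, C6 is the methylene end, N2 carries a methyl group and N7 carries the propanoyl group. In `CC[C:8]#[CH:1]`, C1 is the end of the triple bond that holds a hydrogen, and C8 carries the ethyl group. One path, the substituted carbon at carbon path, joins C8 to C6. The other, the substituted carbon at nitrogen path, joins C8 to N7.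

Either way a five-membered ring comes out. Walk around `CCC(=O)[N:7]1[CH:1]=[C:8](CC)[CH2:6][N:2]1C`: N7, N2, C6, C8, C1 and back to N7, with the ethyl group on C8 and the ring double bond between C8 and C1. In `CCC(=O)[N:7]1[C:8](CC)=[CH:1][CH2:6][N:2]1C` the walk runs N7, N2, C6, C1, C8 and back to N7, and the ethyl group now stands on the carbon bonded to N7.

So a chemist at the drawing board has a few plain questions. How far have the new bonds come at each transition state? How high is each barrier? Which path does the calculation favour, and what tells the two transition states apart?

A note on bookkeeping before the atoms get numbers: charges are IAO charges and bond orders are Wiberg bond orders in the IAO basis, at B3LYP-D3(BJ)/def2-SVP. On both paths C6-N2 drops to a single bond on the way to the ring, and the triple bond between C1 and C8 ends up as a double bond.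

Take the path that joins C6 to C8. Its optimised transition state shows 2.26 Å for C6-C8 and 2.29 Å for N7-C1 at the transition state of the substituted carbon at carbon path. Now the path that joins C6 to C1. Its optimised structure shows 2.12 Å for C6-C1 and 2.51 Å for N7-C8 at the transition state of the substituted carbon at nitrogen path.

Next come the energies. Unless something else is named, barriers are counted from the separated molecules and given in electronic energy, in the gas phase, at ωB97M-V/def2-TZVP//B3LYP-D3(BJ)/def2-SVP. In the calculation, from the substituted carbon at carbon path to the substituted carbon at nitrogen path the barrier in electronic energy above the separated molecules at ωB97M-V/def2-TZVP//B3LYP-D3(BJ)/def2-SVP in the gas phase goes down by 3.6 kcal/mol, from 14.7 kcal/mol to 11.1 kcal/mol. The substituted carbon at nitrogen path is favoured over the substituted carbon at carbon path, of the paths computed.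

What tells the two transition states apart? Take the two new bonds on the path that joins C6 to C1, and ask which of them has come further. C6-C1 is further along than N7-C8 at the transition state of the substituted carbon at nitrogen path. And where do the transition states stand along their paths? The transition state is early in both paths.

Then the charges, atom by atom, beginning with the methylene carbon: the charge on C6 at the transition state of the substituted carbon at carbon path, -0.16 e, and that at the transition state of the substituted carbon at nitrogen path, -0.16 e, are about the same. Next comes the nitrogen that carries the propanoyl group: the charge on N7 at the transition state of the substituted carbon at nitrogen path, -0.35 e, is more negative than that at the transition state of the substituted carbon at carbon path, -0.31 e. The two carbons of the former triple bond carry -0.08 e on C8 at the transition state of the substituted carbon at carbon path and -0.19 e on C1. On the other path they carry -0.26 e on C1 at the transition state of the substituted carbon at nitrogen path and 0.00 e on C8.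

What about the two rings themselves, once they are closed? The reaction energy in electronic energy between the separate, relaxed molecules of the two sides at ωB97M-V/def2-TZVP//B3LYP-D3(BJ)/def2-SVP in the gas phase on the substituted carbon at carbon path, -62.9 kcal/mol, is higher than that on the substituted carbon at nitrogen path, -64.2 kcal/mol.

One more pair of barriers comes from the geometry optimisations themselves: the barrier in electronic energy above the separated molecules at B3LYP-D3(BJ)/def2-SVP in the gas phase on the substituted carbon at carbon path, 9.8 kcal/mol, is higher than that on the substituted carbon at nitrogen path, 6.7 kcal/mol.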